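The drawings settle the first question: what sits where. `CO[c:4]1[cH:8][cH:5]o[cH:7]1` and `Br[c:4]1[cH:8][cH:5]o[cH:7]1` are five-membered rings that differ in one group on C4, methoxy in the methoxy member and bromine in the bromo member. Both meet the same partner, `[CH2:6]=[C:9](C)[N+](=O)[O-]`, in which C9 carries the nitro and methyl groups and C6 is a methylene end. Two bonds form, C5-C9 and C7-C6. C4 gains no new bond itself; it stands next to C7 and reaches C5 through C8.

What should a group in that position do to the barrier? The forecaster reasoned that the methoxy oxygen would push electron density into the ring and enlarge the orbital coefficient on C7. The forecaster argued that a bromine atom would be a poor donor and would do nothing useful for C7. The forecaster expected the methoxy member to have the lower barrier, and it guessed a definite size for the gap.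

What follows is electronic energy at ωB97M-V/def2-TZVP on geometries from B3LYP-D3(BJ)/def2-SVP in the gas phase wherever nothing else is named, with each barrier counted from the separated molecules. The blind forecast that the methoxy member would have the lower barrier holds: the barrier in electronic energy above the separated molecules at ωB97M-V/def2-TZVP//B3LYP-D3(BJ)/def2-SVP in the gas phase for the bromo member, 16.6 kcal/mol, is higher than that for the methoxy member, 10.2 kcal/mol. On the size of the gap, the blind forecast of 3.5 kcal/mol for the gap by which the methoxy member would lie below the other, both barriers taken in electronic energy above the separated molecules at ωB97M-V/def2-TZVP//B3LYP-D3(BJ)/def2-SVP in the gas phase, came out 2.9 kcal/mol too small. In the calculation, the barrier in electronic energy above the separated molecules at ωB97M-V/def2-TZVP//B3LYP-D3(BJ)/def2-SVP in the gas phase of the methoxy member lies 6.4 kcal/mol below that of the bromo member.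

A barrier alone leaves open what happens at each transition state, and the bonds have to be asked one at a time. Bond orders are Wiberg bond orders in the IAO basis, at B3LYP-D3(BJ)/def2-SVP. The group on C4 stands beside C7. The bond to ask about next is C7-C6. The computed bond orders say that the share of its change in bond order that C7-C6 has made at the transition state of the bromo member, 56%, and that at the transition state of the methoxy member, 54%, are about the same. And C5-C9, at the other end of the diene part of the ring? Here the optimised structures have it that the share of its change in bond order that C5-C9 has made at the transition state of the methoxy member, 14%, is smaller than that at the transition state of the bromo member, 26%.

Within each member, which bond is further along? At the transition state of the methoxy member, C7-C6 is further along than C5-C9, and at the transition state of the bromo member, C5-C9 is less advanced than C7-C6. How evenly do the two bonds change? The calculation finds that the synchronicity at the transition state of the methoxy member, 0.41, is smaller than that at the transition state of the bromo member, 0.63. What of the pair as a whole? In the optimised structures, the mean share of their change in bond order that the two forming bonds have made at the transition state of the bromo member, 41%, is larger than that at the transition state of the methoxy member, 34%. Where does each saddle point sit on the way from reactants to product? The transition state of the methoxy member is early, and the transition state of the bromo member is central.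

Where does the step end? For the two products, the reaction energy in electronic energy between the separate, relaxed molecules of the two sides at ωB97M-V/def2-TZVP//B3LYP-D3(BJ)/def2-SVP in the gas phase for the bromo member, -18.7 kcal/mol, is higher than that for the methoxy member, -23.3 kcal/mol.

Does the progress of C5-C9 at the transition state go along with the barrier in this pair?

In this pair the lower barrier in electronic energy above the separated molecules at ωB97M-V/def2-TZVP//B3LYP-D3(BJ)/def2-SVP in the gas phase goes with the smaller share of its change in bond order that C5-C9 has made at the transition state.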